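Three bonds change as drawn in `C/[C:3](=[C:7](\N)[C:2](=O)O)[NH2:5]>>C[C:3]#[C:7]N.O=[C:2](O)[NH2:5]`: C2-N5 forms, C2-C7 breaks and C3-N5 breaks. In the reactant `C/[C:3]([NH2:5])=[C:7](\N)[C:2](=O)O`, C3 and C7 are joined by a double bond. C3 bears a methyl group and the amino nitrogen N5; C7 bears a second amino group and the carboxyl carbon C2. On the product side stand two molecules, `C[C:3]#[C:7]N` and `[NH2:5][C:2](=O)O`. In the products the carboxyl carbon is bonded to N5, and the two former alkene carbons share a triple bond. The four reacting atoms, C2, C7, C3 and N5, close a ring of four atoms at the transition state. What do the structures leave open? How long are the three bonds at the saddle point? How far has each of the two bonds at the amino nitrogen changed there? How far has the bond between C2 and C7 changed there?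

On the distances, the calculation gives 1.50 Å for C2-N5 and 1.76 Å for C2-C7 and 2.16 Å for C3-N5 at the transition state. Lengths of different kinds of bond are hard to set against each other, and bond orders serve for that; by bond order is meant the Wiberg bond order in the IAO basis, by charge the IAO charge, at B3LYP-D3(BJ)/def2-SVP on the data set's geometries. For the two bonds at nitrogen the calculation finds that C2-N5 has made 72% of its change in bond order at the transition state, and that C3-N5 has made 76% of its change in bond order. By the calculation's own criterion, C3-N5 and C2-N5 are about equally far along at the transition state. On the carbon-carbon bond to the carboxyl group: C2-C7 has made 47% of its change in bond order at the transition state, and at the transition state, C2-C7 is less advanced than C2-N5. The two breaking bonds can also be set side by side directly: the bond order of C2-C7 at the transition state, 0.55, is larger than that of C3-N5, 0.28. What is the bond order between the two alkene carbons at the saddle point? The calculation gives a bond order of 1.97 for C7-C3 at the transition state. Over the ring, the three forming and breaking bonds have made 65% of their change in bond order on average, and the transition state is late.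

The question of height comes next, and it needs a convention: energies are given in electronic energy at B3LYP-D3/TZVP in the gas phase, unless something else is named, and a barrier is counted from the reactant as the data set optimised it on its own. The energies are the RGD1 data set's own, at B3LYP-D3/TZVP; the set assigned the saddle point to this reaction with a trained classifier and reports no path followed from it at a DFT level; bond orders and charges are ours, at B3LYP-D3(BJ)/def2-SVP on the data set's geometries. For the climb to the four-membered ring the calculation gives a barrier of 86.2 kcal/mol in electronic energy at B3LYP-D3/TZVP in the gas phase (above the reactant as the data set optimised it on its own). How do the two sides compare? The calculation gives a reaction energy of 45.2 kcal/mol in electronic energy at B3LYP-D3/TZVP in the gas phase (between the molecules of the two sides, each as the data set optimised it on its own). For the back reaction the calculation gives a 41.0 kcal/mol reverse barrier in electronic energy at B3LYP-D3/TZVP in the gas phase (above the separate products, each as the data set optimised it on its own).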